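`COC(=O)[C:4]1(C(=O)OC)[CH2:7][N:6]1c1ccccc1Cl`

Two methyl ester groups sit on C4 and a chlorophenyl group sits on N6 in the step `COC(=O)[C:4]1(C(=O)OC)[CH2:7][N:6]1c1ccccc1Cl>>COC(=O)[C-:4](C(=O)OC)[N+:6](c1ccccc1Cl)=[CH2:7]`. As drawn, from left to right, this step is a ring opening of an aziridine to an azomethine ylide. The reactant is a neutral molecule with a three-membered ring made of C4, C7 and N6. C4 is a ring carbon with no hydrogen: besides its two ring neighbours it carries the carbonyl carbons of the two identical ester groups, and each of these groups ends in a methoxy group. C7 is the ring methylene, with two hydrogens and no other substituent. N6 also carries no hydrogen. Its third bond leads to a benzene ring, where the chlorine atom stands on the carbon next to the one bearing N6 and the other neighbouring position holds a hydrogen. Two bonds change between the drawn structures: C4-C7 breaks, and N6-C7 rises to a double bond. No connection appears between atoms that were unbonded, no hydrogen moves, and the third side of the ring, between C4 and N6, stays a single bond as drawn. In the product the ring is gone and the three atoms form an open chain with N6 in the middle. C7 is now a terminal methylene end double-bonded to N6, N6 bears a formal positive charge, and C4 bears a formal negative charge and keeps both ester groups. The two formal charges cancel, and the product is neutral overall. Barriers from the reactant at its lowest located minimum, in electronic energy, in the gas phase, on geometries optimised at B3LYP-D3(BJ)/def2-SVP. From B3LYP-D3(BJ)/def2-SVP to B3LYP-D3(BJ)/def2-TZVP this step's barrier goes from 30.4 kcal/mol to 30.4 kcal/mol: by 0.0 kcal/mol. Over 57 steps of the class, computed alike, that change has a median of +0.6 kcal/mol; its middle eight tenths run from 0.0 kcal/mol to +0.6 kcal/mol: this step lies at the lower edge of that span. What to allow for on a next step of this class computed alike: 0.6 kcal/mol around the barrier at B3LYP-D3(BJ)/def2-SVP with the class's median added, as in eight of ten or more of these steps. For this step too the sum came within the allowance: 31.0 kcal/mol, 0.6 kcal/mol from its barrier at B3LYP-D3(BJ)/def2-TZVP. This step's barrier is better taken from ωB97M-V/def2-TZVP, which on the same geometries gives 37.7 kcal/mol.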